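In the step drawn as `C[Si](C)(C)O[C:6]1=[CH:8][CH2:1][C:4]1=O>>C[Si](C)(C)O[C:6]([CH:8]=[CH2:1])=[C:4]=O`, the trimethylsilyloxy group sits on C6, one of the two doubly bonded carbons of a four-membered ring, and C6 is also bonded to the carbonyl carbon C4. The other doubly bonded carbon, C8, carries one hydrogen and is bonded to C1, a methylene carbon. The bond from C1 to C4 closes the ring. The carbonyl oxygen stays on C4 on both sides of the arrow, the trimethylsilyloxy group stays on C6, and C8 and C1 keep their hydrogens. Comparing the two sides, C4-C1 breaks and the ring opens to a chain. C6-C8 drops to a single bond. C8-C1 rises to a double bond, and C1 ends as the terminal methylene carbon of a vinyl group on C6. C4-C6 rises to a double bond as well, and C4 then carries two double bonds, one to oxygen and one to C6. The step drawn here, read from left to right, is an electrocyclic ring opening of a cyclobutenone to a vinylketene. The drawing leaves several matters open. How far has C4-C1 opened at the saddle point? How far have the neighbouring ring bonds moved by that point? What happens to the charges at the two ends of the breaking bond? How high is the climb, and where does the step end? The optimised reactant has a C4-C1 distance of 1.56 Å at the reactant end of the path, and the saddle point, a structure with a single imaginary frequency of 586i cm-1, has a C4-C1 distance of 2.21 Å at the transition state. For the progress of the bonds, the bond orders are of Wiberg's kind, in the IAO basis and the charges are IAO charges, at B3LYP-D3(BJ)/def2-SVP. The breaking bond has a C4-C1 bond order of 0.39 at the transition state, and C4-C1 stands at 62% of its change in bond order. The neighbouring ring bonds show a C4-C6 bond order of 1.30, a C8-C1 bond order of 1.41 and a C6-C8 bond order of 1.34. The carbonyl end of the breaking bond appears as C4 with a charge of 0.35 e at the reactant end of the path and C4 with a charge of 0.32 e at the transition state. The methylene end appears as C1 with a charge of -0.29 e at the reactant end of the path and C1 with a charge of -0.35 e at the transition state. On the position of this structure along the path, the saddle point is late, and along the path the bonds change in one stage. The energies come next, and the level is M06-2X/def2-TZVP//B3LYP-D3(BJ)/def2-SVP in the gas phase, the energies are given in enthalpy and a barrier is counted from the reactant at its lowest located minimum, unless something else is named. The calculation gives a barrier of 33.1 kcal/mol in enthalpy above the reactant at its lowest located minimum at M06-2X/def2-TZVP//B3LYP-D3(BJ)/def2-SVP in the gas phase. The step ends with a reaction energy of 9.7 kcal/mol in enthalpy between the reactant and the product, each at its lowest located minimum at M06-2X/def2-TZVP//B3LYP-D3(BJ)/def2-SVP in the gas phase.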